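`CC(=O)OC[CH2:7][C:6](=O)[N:1]=[N+:8]=[N-:9]>>CC(=O)OC[CH2:7][N:1]=[C:6]=O.[N:8]#[N:9]`

`COC(=O)O[CH2:7][C:6](=O)[N:1]=[N+:8]=[N-:9]>>COC(=O)O[CH2:7][N:1]=[C:6]=O.[N:8]#[N:9]`

Each of the two reactions drawn here, read from left to right, is a Curtius rearrangement.

The single change between the two starting materials is the group on C7: the acetoxymethyl member carries an acetoxymethyl group there, the methoxycarbonyloxy member a methoxycarbonyloxy group. In the acetoxymethyl member, C7 is a methylene joined through a second methylene to the oxygen of an acetate ester. In the methoxycarbonyloxy member, C7 is a methylene joined straight to an oxygen of a methyl carbonate. The rest is common to both. Each molecule is an acyl azide: the carbonyl carbon C6 is bonded to C7 on one side and to the azide nitrogen N1 on the other, and N1 runs on through N8 to the end nitrogen N9. In both reactions the new bond C7-N1 forms, while C7-C6 breaks and N1-N8 breaks. C6-N1 rises to a double bond, and N8-N9 to a triple bond. The changed group therefore sits directly on a reacting atom, the carbon that loses its bond to C6 and gains one to N1. Each reaction gives an isocyanate, with its carbon C6 and nitrogen N1 still attached to each other, and a molecule of dinitrogen made up of N8 and N9.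

The numbers compared are electronic energies in the gas phase; both members' barriers are counted from the reactant at its lowest located minimum; each structure is the one optimised at B3LYP-D3(BJ)/def2-SVP, whatever the level of its energy; at 1.0 kcal/mol or less a gap counts as too close to call.

The acetoxymethyl member comes to a barrier of 36.1 kcal/mol at B3LYP-D3(BJ)/def2-SVP, the methoxycarbonyloxy member to one of 38.3 kcal/mol; the gap is 2.2 kcal/mol, and the lower barrier is the acetoxymethyl member's.

For the acetoxymethyl member the barrier at B3LYP-D3(BJ)/def2-TZVP is 31.0 kcal/mol, for the methoxycarbonyloxy member it is 32.7 kcal/mol, a gap of 1.7 kcal/mol with the acetoxymethyl member as the lower.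

The acetoxymethyl member's barrier moves by -5.1 kcal/mol from B3LYP-D3(BJ)/def2-SVP to B3LYP-D3(BJ)/def2-TZVP, the methoxycarbonyloxy member's by -5.6 kcal/mol; the gap between the two, counted as the methoxycarbonyloxy member's barrier less the acetoxymethyl member's, changes from +2.2 kcal/mol to +1.7 kcal/mol, by 0.5 kcal/mol.

Among 238 counted pairs that 183 reactions of the class form, a barrier's move has a median size of 5.8 kcal/mol, a gap's move one of 0.2 kcal/mol, and eight of ten gaps move by no more than 0.6 kcal/mol; where the gap is called at B3LYP-D3(BJ)/def2-SVP, in 100 pairs, the order holds at B3LYP-D3(BJ)/def2-TZVP in 85, turns in none and is too close to call in 15; this pair is among those counted.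

As for a further pair of this class, the estimate of the gap at B3LYP-D3(BJ)/def2-TZVP is the gap at B3LYP-D3(BJ)/def2-SVP, to within 0.6 kcal/mol in eight cases of ten; against a gap's 0.2 kcal/mol, a barrier's own median move is 5.8 kcal/mol: twice as much or more; how true either level is lies outside these numbers.

The gap of this pair moves by 0.5 kcal/mol, which lies within the 0.6 kcal/mol that covers eight cases of ten; the order of the two holds, with the acetoxymethyl member the lower at B3LYP-D3(BJ)/def2-SVP as at B3LYP-D3(BJ)/def2-TZVP.

How often such an estimate holds was counted on some computed cases of the class; for further cases it may hold less often.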